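`CC(=O)OC[C:2]1=[CH:1][C@H:5](C)[S:7](=O)(=O)[CH2:6]1>>CC(=O)OC[C:2](/[CH:1]=[CH:5]/C)=[CH2:6].O=[S:7]=O`

`C[Si](C)(C)[C:2]1=[CH:1][C@@H:5](C)[S:7](=O)(=O)[CH2:6]1>>C[Si](C)(C)[C:2](/[CH:1]=[CH:5]/C)=[CH2:6].O=[S:7]=O`

The two reactions shown share their class: either one, taken from left to right as drawn, is a cheletropic loss of sulfur dioxide from a 3-sulfolene to a diene.

One group separates the two structures: C2 carries an acetoxymethyl group in the acetoxymethyl member and a trimethylsilyl group in the trimethylsilyl member. The left-hand side of each reaction is a single molecule, a five-membered ring of C1, C2, C6, S7 and C5, in which S7 bears two oxygen atoms and C1 and C2 share the ring's double bond. The right-hand side of each holds two molecules: sulfur dioxide, made up of S7 and its two oxygen atoms, and an open-chain diene with the carbon sequence C6, C2, C1, C5. In both members the C5-S7 and C6-S7 bonds break, and the ring is gone. The C1-C5 bond rises to a double bond, the C2-C6 bond rises to a double bond, and the C1-C2 bond drops to a single bond. The changed group stands on C2 on both sides, and C2 is itself an atom whose bonds change. The acetoxymethyl group is joined to C2 through its methylene carbon, the trimethylsilyl group through silicon. On the left-hand side the group sits on a ring carbon next to C6, the neighbour of S7; on the right-hand side it sits on an inner carbon of the diene, between C1 and the methylene end C6.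

The same structures, those optimised at B3LYP-D3(BJ)/def2-SVP, are used at both levels; neither the kind of energy nor the medium changes: each number is an electronic reaction energy in the gas phase; reaction energies are ranked with their signs, the more negative being the lower, and not ranked at 1.0 kcal/mol or less apart; for both members the reaction energy is taken between the separate, relaxed molecules of the two sides, right-hand side less left-hand side. At B3LYP-D3(BJ)/def2-SVP, 8.8 kcal/mol is computed as the reaction energy of the acetoxymethyl member, 11.1 kcal/mol as that of the trimethylsilyl member: the acetoxymethyl member is lower in reaction energy by 2.3 kcal/mol. The acetoxymethyl member has a reaction energy of 13.1 kcal/mol at B3LYP-D3(BJ)/def2-TZVP, the trimethylsilyl member one of 15.5 kcal/mol; the two differ by 2.4 kcal/mol, with the acetoxymethyl member the lower. The difference, the trimethylsilyl member's reaction energy less the acetoxymethyl member's, is what a formal exchange would cost or give: the trimethylsilyl member's reaction forwards together with the acetoxymethyl member's backwards. From B3LYP-D3(BJ)/def2-SVP to B3LYP-D3(BJ)/def2-TZVP, +4.3 kcal/mol is the shift of the acetoxymethyl member's reaction energy and +4.4 kcal/mol that of the trimethylsilyl member's; that takes the difference from +2.3 kcal/mol to +2.4 kcal/mol: a change of 0.1 kcal/mol. In this class, where 438 pairs of 294 reactions are counted, a pair's difference changes by a median of 0.6 kcal/mol, against 4.2 kcal/mol for a reaction energy alone, both as sizes; in eight pairs out of ten the change is 1.3 kcal/mol or less; 330 pairs can be ranked at B3LYP-D3(BJ)/def2-SVP, and at B3LYP-D3(BJ)/def2-TZVP the ranking is unchanged in 299, reversed in none and lost, as too close, in 31; this pair was itself counted for the class. In the case of one more pair from this class, estimate the difference at B3LYP-D3(BJ)/def2-TZVP by the one at B3LYP-D3(BJ)/def2-SVP; eight times out of ten the two lie within 1.3 kcal/mol; the lower member stays the lower in 299 of 330 pairs that can be ranked; a difference changes by 0.6 kcal/mol in the median, a reaction energy on its own shifts by 4.2 kcal/mol: at least twice as much; whether either level is right in itself, these counts do not say. In this pair the difference changes by 0.1 kcal/mol, within the rule's 1.3 kcal/mol; the ranking is the same both times: the acetoxymethyl member lies lower at B3LYP-D3(BJ)/def2-SVP and at B3LYP-D3(BJ)/def2-TZVP.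

How often such an estimate holds was counted on some computed cases of the class; for further cases it may hold less often.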